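On the left of `Cc1cc([Si](C)(C)C)c[n:1][c:7]1[N:5]=[N+:8]=[N-:9]>>Cc1cc([Si](C)(C)C)c[n:1]2[c:7]1[n:5][n:8][n:9]2`, the azide chain N5, N8, N9 stands on the ring carbon C7, and C7 is bonded directly to the ring nitrogen N1. The ring carbon on the other side of C7 carries a methyl group, and a trimethylsilyl group stands on the ring carbon two bonds away from N1. The chain end N9 and the ring nitrogen N1 are the pair to be joined.

As drawn, from left to right, this step is an azide-tetrazole ring closure.

One bond forms, N1-N9, and none breaks as drawn. The product has a five-membered ring fused to the six-membered ring. This leaves several questions open. How long is N1-N9 at the saddle point, and how far has it come? What has happened by then to C7-N5 and N8-N9? Where between the two ends of the path does the saddle point lie?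

By bond order is meant the Wiberg bond order in the IAO basis, by charge the IAO charge. The saddle point, with a single imaginary frequency of 249i cm-1, has N1-N9 at 2.02 Å at the transition state, set against N1-N9 at 1.35 Å at the product end of the path. The new bond there shows N1-N9 with a bond order of 0.42 at the transition state, and N1-N9 has made 35% of its change in bond order. Two other bonds in the forming ring stand at C7-N5 with a bond order of 1.17 and N8-N9 with a bond order of 2.11. Along the path the bonds change in one stage, and the transition state is early.

How does the charge on the two joining nitrogens look along the way? They start with a charge of -0.31 e on N1 at the reactant end of the path and a charge of -0.14 e on N9. Set beside these are a charge of -0.19 e on N1 at the transition state and a charge of -0.07 e on N9.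

How high is the barrier, and what does the choice of functional do to it? The setting, unless another is named: free energy (low modes after Grimme, 1 atm), B3LYP-D3(BJ)/def2-SVP, the gas phase, with a barrier measured from the minimum at the reactant end of the path. For this step, one set of structures, the saddle point and the minima on both sides as optimised at B3LYP-D3(BJ)/def2-SVP, gives a barrier in free energy (low modes after Grimme, 1 atm) above the minimum at the reactant end of the path in the gas phase of 19.2 kcal/mol at B3LYP-D3(BJ)/def2-SVP, 19.6 kcal/mol at PBE0-D3(BJ)/def2-SVP, 18.9 kcal/mol at PBE0-D3(BJ)/def2-TZVP and 20.8 kcal/mol at ωB97X-D/def2-SVP. What does a continuum medium do to this height? Going from the gas phase to the SMD (solvation model based on density) continuum model of acetonitrile at B3LYP-D3(BJ)/def2-SVP, in electronic energy, lowers the barrier, counted from the reactant at its lowest located minimum, by 1.7 kcal/mol. The step ends with a 0.9 kcal/mol reaction energy at B3LYP-D3(BJ)/def2-SVP in the gas phase, in free energy (low modes after Grimme, 1 atm), between the minima at the two ends of the path. B3LYP-D3(BJ)/def2-SVP puts this step's reaction energy too high: on the same geometries ωB97M-V/def2-TZVP gives -5.1 kcal/mol in free energy. In free energy the step is therefore downhill, not uphill.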